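`C/[CH:1]=[N:8]\[CH:3]=[CH:7]/N`

A methyl group sits on C1 and an amino group on C7, the two end atoms of the reacting chain in `C/[CH:1]=[N:8]\[CH:3]=[CH:7]/N>>C[CH:1]1[N:8]=[CH:3][CH:7]1N`. Sorted by what happens to the bonds, this step stands with steps that start from one molecule, from a public data set, recomputed alike, in which likewise a carbon-carbon bond forms, a carbon-nitrogen single bond becomes a double bond, a carbon-carbon double bond becomes a single bond and a carbon-nitrogen double bond becomes a single bond. Of a structure only the changing bonds, and which of them have an atom in common, decide on membership; 10 non-hydrogen atoms is the largest member's size. The reactant is an open molecule with no ring. C1 carries the methyl group and one hydrogen and is double-bonded to N8. N8 stands inside the chain, bears no hydrogen and is single-bonded to C3. C3 carries one hydrogen and is double-bonded to C7, and C7 carries one hydrogen and the amino group. Two double bonds, C1-N8 and C3-C7, are drawn with the C3-N8 single bond between them. In the step, C7-C1 forms and joins the two chain ends. C1-N8 drops to a single bond, C3-C7 drops to a single bond, and C3-N8 rises to a double bond. At the saddle point the reacting atoms form a ring of four atoms. New in the product is a four-membered ring whose one double bond is C3-N8, with the methyl group on one ring carbon and the amino group on the neighbouring ring carbon, each of these two carbons also bearing one hydrogen. On geometries from B3LYP-D3(BJ)/def2-SVP throughout: electronic energies in the gas phase, with barriers from the minimum at the reactant end of the path. At B3LYP-D3(BJ)/def2-SVP this step's barrier is 55.0 kcal/mol, at ωB97M-V/def2-TZVP 55.7 kcal/mol: a move by +0.7 kcal/mol. The class's own record, 289 steps computed alike: a median move of -0.8 kcal/mol, eight of ten from -3.4 kcal/mol to +0.7 kcal/mol: this step lies at the upper edge of that span. The class's median move, -0.8 kcal/mol, is smaller than the allowance, so it is the allowance that counts; what carries over to a next step computed alike is the barrier at B3LYP-D3(BJ)/def2-SVP plus the class's median, with an allowance of 2.6 kcal/mol, as an estimate of the barrier at ωB97M-V/def2-TZVP: eight of ten or more of the counted steps lay inside. If nothing is added, this step's barrier at B3LYP-D3(BJ)/def2-SVP is 0.7 kcal/mol off the one at ωB97M-V/def2-TZVP; the class's median added gives a sum of 54.2 kcal/mol, 1.5 kcal/mol away: within the allowance; for this one step adding the median widens the miss. This step is itself among the 289 steps counted.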